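Take the reaction as drawn, `[N-:9]=[N+:6]=[O:8].CC(=O)OC[CH:1]=[C:5](C)C>>CC(=O)OC[C@H:1]1[N:9]=[N:6][O:8][C:5]1(C)C`, and look at what sits on each reacting atom. C5 carries two methyl groups and no hydrogen. C1 carries one hydrogen and a methylene group, and that methylene group is tied through an oxygen to an acetyl group, so the ester group stands one carbon away from C1. C5 and C1 are joined by a double bond, and these two groups of substituents are all that distinguishes its two ends.

What about the other partner, `[N-:9]=[N+:6]=[O:8]`? You are looking at a chain of three atoms. N9 stands at one end with a formal negative charge, N6 stands in the middle with a formal positive charge, and O8 stands at the other end. Two double bonds run along that chain as drawn.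

Now turn to the product, `CC(=O)OC[C@H:1]1[N:9]=[N:6][O:8][C:5]1(C)C`. Which atoms have new partners? O8 is bonded to C5, and N9 is bonded to C1. The oxygen end of the chain has therefore gone to the carbon with the two methyl groups, and the nitrogen end to the carbon with the ester side chain. A five-membered ring closes through C1, N9, N6, O8 and C5. Every atom in this product is neutral as drawn. C1 is now a stereocentre, with a hydrogen, the side chain, N9 and C5 as its four substituents. No bond of the ester group changes, and the group hangs on the ring as a substituent.

So what must happen to the bonds? O8-C5 forms and N9-C1 forms. O8-N6 drops to a single bond, and C5-C1 drops to a single bond. N9-N6 is drawn as a double bond on both sides. At the saddle point, the reacting atoms form a ring of five atoms.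

Energies are electronic, at B3LYP-D3(BJ)/def2-SVP; the barrier is counted from the complex of the two partners; each number in a solvent rests on single points at the gas-phase geometries and is set against the gas phase; 0.5 kcal/mol or less counts as about the same. The calculation finds a barrier of 29.9 kcal/mol in the gas phase. In the conductor-like model acetonitrile lowers the barrier by 2.1 kcal/mol and toluene lowers it by 1.1 kcal/mol. In SMD acetonitrile lowers the barrier by 2.8 kcal/mol and toluene lowers it by 1.4 kcal/mol. For acetonitrile SMD leaves the barrier 0.7 kcal/mol below the conductor-like model's, the larger of the two gaps between the models. The charges are IAO charges. The labelled atoms are C1 and C5 of the carbon-carbon double bond and N9, N6 and O8 of the three-atom chain; at them O8-C5 and N9-C1 form, while O8-N6 and C5-C1 drop to single bonds. Signs aside, the labelled atoms bear 0.17 e less charge at the transition state than at the reactant end of the path. In every 100 steps computed alike whose labelled atoms bear over 0.10 e less charge, signs aside, at the transition state, acetonitrile in the conductor-like model lowers the barrier in 30, raises it in 35 and leaves it about the same in 35: this step belongs to the 30 with the lower barrier; in SMD acetonitrile lowers this step's barrier.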